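`CC1(C)CC(=O)C[C@@]2(C)[C@H](c3ccsc3)[C:7](=[O:5])[C@H]3O[C@@]312.[FeH2:3]<-1<-2(<-[C-]#[O+])<-[P](C(C)C)(CC[NH:8]1CC[P:4]2(C(C)C)C(C)C)C(C)C>>CC1(C)CC(=O)C[C@@]2(C)[C@H](c3ccsc3)[C@H:7]([O-:5])[C@H]3O[C@@]312.[FeH+:3]<-1<-2(<-[P:4](C(C)C)(CC[NH:8]1CC[P]2(C(C)C)C(C)C)C(C)C)<-[C-]#[O+]`. From the two methyl groups at one end of the organic partner, a six-membered ketone ring leads into a fused five-membered ring. That ring bears a thienyl group, an epoxide and the carbonyl group C7-O5. Across the dot lies the iron partner, where H3a and H3b sit on Fe3, H8 sits on N8, and each phosphorus joins N8 through a two-carbon chain. Arrows in the drawing mark ligands that give both electrons of the bond. In the starting complex Fe3 holds carbon monoxide and an amine pincer with two diisopropylphosphino arms. What happens here is the shift of a hydride from a pincer complex of iron to a carbonyl group, as far as the ion pair. By the drawing, C7-H3a forms, and Fe3-H3a breaks, and in the end structure O5 appears as an alkoxide oxygen beside a cationic iron centre. Both energies and geometries were taken from OrbMol v2, which is a neural network potential. The drawing leaves several matters open. Do the partners begin apart? How far does H3a stand from C7 and from Fe3 at the top, and where does O5 lie relative to H8? What still holds H3a at the finish, and where do H8 and the ions end up? What does the step cost in energy? At the start the two drawn molecules make up a single complex. No bond lengths are given for the start and the end, as too few were checked. C7-H3a stands at 1.69 Å at the top, and at the top Fe3-H3a reads 1.64 Å. O5···H8 is 1.99 Å at the top, and at the top N8-H8 comes to 1.02 Å. At the top O5-C7 is 1.24 Å, and Fe3-H3b is 1.55 Å at the top. Fe3-P4 is 2.20 Å at the top, and Fe3-N8 is 2.08 Å at the top. It is not drawn, but at the end H3a is still held by Fe3 as well. At the end H8 is still on N8 and holds O5, and the two ions lie together as a pair. OrbMol v2 imitates ωB97M-V/def2-TZVPD, and a small network taught at this level on similar steps corrected its electronic energies. All three points were computed with paired spins, as a singlet. Counting starts at the starting minimum, with gas-phase electronic energy. The path from the outset requires a climb of 2.9 kcal/mol to the saddle point. The barrier is counted from one arrangement and conformer of the partners, and a lower one is not ruled out. The step ends 4.3 kcal/mol below its start, which leaves an activation barrier of 7.2 kcal/mol for the way back. In one direction, forward or back, the barrier lies near the method's error. Zero-point energy is left out of the electronic energies, and a hydrogen moves in this step. The other steps of the cycle were not calculated.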